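`c1ccc([S@:9]([S:3][CH3:7])=[O:4])nc1`

Which bonds change in this thiosulfinate, and what barrier does the step have?

The bond to make is H7-O4 and the bonds to break are H7-C7 and S3-S9, in this reaction: `c1ccc([S@:9]([S:3][CH3:7])=[O:4])nc1>>[CH2:7]=[S:3].c1ccc([S:9][OH:4])nc1`. The step drawn here, read from left to right, is a syn elimination of a thiosulfinate over five centres, giving a thiocarbonyl compound and a sulfenic acid.

Let us read the reactant. It is a pyridine ring whose carbon next to the ring nitrogen carries S9. S9 is drawn as a stereocentre and bears three groups: the ring, the doubly bound O4, and S3. S3 links S9 to the methyl carbon C7, and H7 is one of the three hydrogens on C7. O4 is a terminal atom, bound to S9 alone. At the saddle point the reacting atoms H7, C7, S3, S9 and O4 form a ring of five atoms.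

Two molecules result. In the thiocarbonyl compound, C7-S3 rises to a double bond, and C7 now bears two hydrogens. In the sulfenic acid, S9-O4 drops to a single bond, O4 now bears the former H7, and S9 now bears only the ring and O4.

In this class one molecule passes through the saddle point; level, geometries and harmonic frequencies: B3LYP-D3(BJ)/def2-SVP, gas phase; both barriers count from the reactant at its lowest located minimum. The energy that vibrations keep at absolute zero, the zero-point energy, differs between starting point and saddle point: that difference is added to the electronic barrier. With zero-point energy the barrier of this step reads 13.3 kcal/mol, in electronic energy 16.6 kcal/mol: they differ by the correction, -3.3 kcal/mol. Counted over 32 of the class's steps, the correction has a median of -3.6 kcal/mol; the middle four fifths reach from -3.7 kcal/mol to -3.3 kcal/mol; the step told here lies at the upper end of that range. To estimate a further step of this class, take 3.6 kcal/mol off its electronic barrier and expect to be within 0.3 kcal/mol, as for at least four in five counted steps. Tried on this step: 16.6 kcal/mol with 3.6 kcal/mol taken off comes to 13.0 kcal/mol; the calculation gives 13.3 kcal/mol: 0.3 kcal/mol off, inside the margin. The def2-SVP basis is too small for the bonds of oxidised sulfur. This step's electronic barrier is better taken from ωB97M-V/def2-TZVP, which on the same geometries gives 28.0 kcal/mol.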